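A: Here is the step. `[Ni:4]([CH2:6][CH2:3]c1sc(Cl)c(/C(CSCCCc2ccccc2)=N/O)c1)(<-[C:2]1N(C)C(C)=C(N1C)C)[Cl:1]>>[NiH:4]<-1(<-[CH2:6]=[CH:3]1c1sc(c(/C(=N/O)CSCCCc2ccccc2)c1)Cl)([Cl:1])<-[C:2]1N(C)C(=C(N1C)C)C`

B: I start at the far end of the drawing. A phenyl ring sits on a propyl chain, the chain ends at a thioether sulfur, and a methylene links that sulfur to the oxime carbon, which bears a hydroxyl on its nitrogen.

A: The oxime carbon sits on a thiophene ring. A chlorine sits on the ring carbon beside the ring sulfur, and the oxime carbon sits on its neighbour. The ring carbon on the other side of that sulfur carries C3, C3 carries H3, C3 is bonded to C6, and C6 is bonded to Ni4. That brings us to the metal.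

B: Geometries and energies were produced by the neural network potential OrbMol v2.

A: What kind of step is this?

B: The step is a beta-hydride elimination at nickel.

A: What else sits on the metal?

B: At the start Ni4 carries a tetramethyl imidazolylidene carbene and chloride.

A: Which atoms change partners?

B: As the drawing has it, Ni4-H3 forms while C3-H3 breaks; C3 joins Ni4 as part of the bound alkene.

A: The drawing leaves some matters open. Does H3 touch the metal before the step begins?

B: At the start H3 and C3 are held by Ni4 in an agostic contact that is not drawn. In the starting form C3-H3 stands at 1.22 Å, and Ni4-C3 is 2.12 Å in the starting form.

A: How do the ligands lie around the metal?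

B: At the start C6 stands across Ni4 from C2, at the end the former H3 from Cl1, and no rearranged form was calculated.

A: Which spin state applies?

B: The complex was taken as a singlet throughout.

A: Now the shape, point by point. How does the new contact to hydrogen develop?

B: Ni4-H3 is 1.62 Å in the starting form, 1.45 Å at the top of the barrier and 1.45 Å in the final form.

A: What happens along the chain that becomes the alkene?

B: C6-C3 passes from 1.47 Å in the starting form to 1.39 Å at the top of the barrier and to 1.36 Å in the final form. In the starting form Ni4-C6 is 1.89 Å, at the top of the barrier 2.01 Å.

A: And the carbene and the chloride?

B: Ni4-C2 is 1.97 Å in the starting form, 1.91 Å at the top of the barrier and 1.87 Å in the final form. In the starting form Ni4-Cl1 is 2.17 Å, at the top of the barrier 2.22 Å, in the final form 2.25 Å.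

A: Is there a value for C3-H3 at the top of the barrier?

B: The saddle-point length of C3-H3 is left out, as the method fixes it less well.

A: On to the energies, then.

B: OrbMol v2 imitates ωB97M-V/def2-TZVPD, and a small network taught at this level on similar steps corrected its electronic energies.

A: How tall is the step?

B: Gas-phase electronic energy is meant, measured from the starting form, if nothing else is said. This step carries a 3.7 kcal/mol barrier in electronic energy. The barrier is that of a single starting conformer.

A: And in free energy?

B: The same step takes 3.2 kcal/mol as the free energy of activation at 298 K and one atmosphere (low modes treated after Grimme). The correction enters the electronic energy only, and the thermal terms are the potential's own.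

A: Where does the final form lie?

B: Counted from the start, the final form is 2.4 kcal/mol higher in electronic energy. In free energy at 298 K, the end minus the start is 2.0 kcal/mol.

A: How firmly do these barriers stand?

B: One barrier of the step, forward or back, lies near the error of the method.

A: And what of the moving hydrogen?

B: Zero-point energy is missing from the electronic energies, and a hydrogen moves in this step. The reverse barrier stays below one kcal/mol once zero-point energy is added.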